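`C=C[N:2]=[N+:5]=[N-:8].FC(F)(F)C[C:3]#[CH:9]>>C=C[n:2]1[n:5][n:8][cH:9][c:3]1CC(F)(F)F`

`C=C[N:2]=[N+:5]=[N-:8].c1ccc(C[C:3]#[CH:9])nc1>>C=C[n:2]1[n:5][n:8][cH:9][c:3]1Cc1ccccn1`

The two reactions drawn here belong to one class: read from left to right, each is a 1,3-dipolar cycloaddition of an azide to an alkyne.

The single change between the two structures is one group on the alkyne: the trifluoromethyl member carries a trifluoromethyl group, and the 2-pyridyl member carries a 2-pyridyl ring, bonded through the ring carbon next to the ring nitrogen. The azide is the same in both members. It is vinyl azide: a vinyl group on N2, then the chain N2, N5, N8, with N8 at the free end. The alkyne in each member has a hydrogen on C9, the terminal carbon, and a methylene group on C3, the internal carbon. The changed group is bonded to that methylene carbon. The methylene carbon stands between the group and C3, and it gains or loses no bond itself. Two bonds form in each member, N2-C3 and N8-C9, and none breaks as drawn. Each product is a five-membered triazole ring of three nitrogens and two carbons. In that ring N2 keeps the vinyl group, C3 keeps the methylene carbon with the changed group, and C9 keeps its hydrogen, so the two substituents stand on neighbouring ring atoms.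

The barriers are given in electronic energy, all of them at B3LYP-D3(BJ)/def2-SVP; which barrier is the lower is said only for gaps over 1.0 kcal/mol; the two barriers have the same kind of zero: the separated molecules; one set of geometries, from the gas phase, serves both media.

In the gas phase the barrier is 13.9 kcal/mol for the trifluoromethyl member and 11.9 kcal/mol for the 2-pyridyl member; the 2-pyridyl member's is the lower by 2.0 kcal/mol.

In a conductor-like polarizable continuum model of acetonitrile, the trifluoromethyl member has a barrier of 15.3 kcal/mol and the 2-pyridyl member one of 13.8 kcal/mol, a gap of 1.5 kcal/mol with the 2-pyridyl member as the lower.

The change from the gas phase to the conductor-like model of acetonitrile moves the trifluoromethyl member's barrier by +1.4 kcal/mol and the 2-pyridyl member's by +1.9 kcal/mol; the gap, the 2-pyridyl member's barrier less the trifluoromethyl member's, goes from -2.0 kcal/mol to -1.5 kcal/mol: a move of 0.5 kcal/mol.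

Taking the counted pairs of the class together, 420 pairs of 327 reactions, the same change of medium moves a barrier by 2.0 kcal/mol in the median and a pair's gap by 0.3 kcal/mol, sizes without sign; eight of ten gaps move by 0.8 kcal/mol or less; 226 of the pairs have a gap that is called in the gas phase: in the conductor-like model of acetonitrile the order is kept in 185 of these, turned round in none and too close to call in 41; this pair is among those counted.

Turning to a further pair of the class, what the gap is in the gas phase serves as the estimate in the conductor-like model of acetonitrile, and eight of ten stay within 0.8 kcal/mol of that; a barrier by itself moves by 2.0 kcal/mol in the median, at least twice as far as a gap (0.3 kcal/mol); how true the continuum model is lies outside these numbers.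

For this pair the gap's move is 0.5 kcal/mol: within the 0.8 kcal/mol that covers eight cases of ten; the pair's order holds: the 2-pyridyl member has the lower barrier in the gas phase and in the conductor-like model of acetonitrile.

How often such an estimate holds was counted on some computed cases of the class; for further cases it may hold less often.

With the geometries unchanged, a better level, ωB97M-V/def2-TZVP, gives gas-phase barriers of 20.2 kcal/mol for the trifluoromethyl member and 19.1 kcal/mol for the 2-pyridyl member.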